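`C=[C:7](C)[CH:4](C)[C:1](=O)[NH:8]N`

The alkene carbon C7 carries a methylene end and a methyl group, and a single bond ties it to C4. C4 holds one hydrogen and a methyl group and stands next to the carbonyl carbon C1. C1 bears the oxygen and is bonded to N8, which holds one hydrogen and the terminal amino nitrogen. The atoms C7, C4, C1 and N8 make an open chain inside one molecule, and the step to follow is `C=[C:7](C)[CH:4](C)[C:1](=O)[NH:8]N>>C[CH:4]=[C:1]=O.C=[C:7](C)[NH:8]N`. Two fragments come out of it: the ketene `C[CH:4]=[C:1]=O`, built on C4 and C1, and the enehydrazine `C=[C:7](C)[NH:8]N`, in which N8 sits on C7. C4-C7 and N8-C1 break, N8-C7 forms, and C4-C1 rises to a double bond. The oxygen stays on C1, so that atom ends with double bonds to both oxygen and C4. The methylene end and the methyl group stay on C7, and the hydrogen and the terminal amino nitrogen stay on N8. The new bond joins the two ends of the chain, so the reacting atoms make a ring of four atoms at the transition state.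

From these structures the forecaster reasoned that orbital overlap would be poor in so small a ring, and it expected the barrier to reflect that. The forecaster thought the oxygen on C1 would help a little, since carbanion character developing at C4 could spread toward it. The forecaster expected the groups on C7 to stabilise the partial positive character developing at that carbon. The forecaster judged the ketene to be a high-energy product, so the step should cost considerable energy and the transition state should resemble the products and lie late. The forecaster argued that nitrogen could not reach C7 until that carbon had pulled away from C4, so C4-C7 should lengthen first and N8-C7 should form only afterward. The forecaster concluded that all of this would pass through one transition state in a single continuous stage.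

The path can now be followed from the reactant end. Unless something else is named, an energy here is an electronic energy at B3LYP-D3(BJ)/def2-SVP in the gas phase, and a barrier is counted from the minimum at the reactant end of the path. Bond orders are Wiberg bond orders in the IAO basis and charges are IAO charges.

Where does the transition state lie? The transition state lies at 25% of the stretch of the path in which the bonds change. The bonds to watch at that saddle point are the three that form or break around the ring of four atoms. 25% into the stretch of the path in which the bonds change, the electronic energy at B3LYP-D3(BJ)/def2-SVP in the gas phase stands at 89.1 kcal/mol above the minimum at the reactant end of the path; N8-C7 is 1.66 Å long (bond order 0.67), C4-C7 is 1.84 Å long (0.60), N8-C1 is 1.54 Å long (0.79). In terms of position, the blind forecast that the transition state would be late does not hold: judged by how far the bond changes have come, the transition state is central.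

How high is that saddle point? The climb comes out as an 89.1 kcal/mol barrier in electronic energy above the minimum at the reactant end of the path at B3LYP-D3(BJ)/def2-SVP in the gas phase. Beside it stands an 88.8 kcal/mol barrier in electronic energy above the minimum at the reactant end of the path at ωB97M-V/def2-TZVP//B3LYP-D3(BJ)/def2-SVP in the gas phase. The blind forecast of 58.0 kcal/mol for the barrier in electronic energy above the minimum at the reactant end of the path at B3LYP-D3(BJ)/def2-SVP in the gas phase lies 31.1 kcal/mol under the calculated value.

Past the saddle point, the bond to look at is N8-C1, the one that links the carbonyl carbon to the nitrogen. 51% into the stretch of the path in which the bonds change, the electronic energy at B3LYP-D3(BJ)/def2-SVP in the gas phase stands at 63.8 kcal/mol above the minimum at the reactant end of the path; N8-C7 is 1.47 Å long (bond order 0.95), C4-C7 is 2.44 Å long (0.08), N8-C1 is 1.71 Å long (0.58).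

Do the bonds change together or one after the other? Along the path N8-C7 changes before N8-C1. N8-C7 reaches half of its change at 22% of the stretch of the path in which the bonds change, and N8-C1 reaches half of its change at 47% of that stretch. For the pair C4-C7 and N8-C7, the blind forecast that C4-C7 would change before N8-C7 along the path has the numbers leaning against it: at the saddle point they put N8-C7 ahead, though not by enough on every measure for a firm call. The forecast that the path would run in one stage holds: the path runs in one stage.

The close of the stretch is the next place to look, with the same three bonds read once more. 100% into the stretch of the path in which the bonds change, the electronic energy at B3LYP-D3(BJ)/def2-SVP in the gas phase stands at 42.6 kcal/mol above the minimum at the reactant end of the path; N8-C7 is 1.41 Å long (bond order 1.07), C4-C7 is 3.27 Å long (0.00), N8-C1 is 2.36 Å long (0.15). The point at 100% of that stretch is not the path's end: its energy stands 3.9 kcal/mol above the minimum at the product end of the path. The step carries a reaction energy of 38.7 kcal/mol in electronic energy between the minima at the two ends of the path at B3LYP-D3(BJ)/def2-SVP in the gas phase.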